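Read from `CN(C)C(=O)[CH:4]=[N+:7]=[N-:6].CC(=O)[C:1]#[CH:3]>>CC(=O)[C:1]1=[CH:3][N:6]=[N:7][C@@H:4]1C(=O)N(C)C`, the bonds to be made are C4-C1 and N6-C3; C4-N7 drops to a single bond, and C1-C3 is a triple bond on the left and a double bond on the right. The step drawn here, read from left to right, is a 1,3-dipolar cycloaddition of a diazo compound to an alkyne. The diazo compound, `CN(C)C(=O)[CH:4]=[N+:7]=[N-:6]`, has a chain of three atoms: C4 is joined to N7 and N7 to the terminal N6, with a formal positive charge on N7 and a formal negative charge on N6. C4 also carries one hydrogen and the carbonyl carbon of a dimethylamide group. The alkyne, `[CH:3]#[C:1]C(C)=O`, has a hydrogen on C3, while C1 carries an acetyl group through its carbonyl carbon. The new bond at C4 therefore goes to the acetyl-bearing alkyne carbon, and the new bond at the terminal nitrogen goes to the alkyne carbon with the hydrogen. The product, `CC(=O)[C:1]1=[CH:3][N:6]=[N:7][C@@H:4]1C(=O)N(C)C`, contains a five-membered ring of C1, C3, N6, N7 and C4, with N6 doubly bonded to N7, and it carries no formal charges. C4 in it is a stereocentre, bonded to N7, C1, a hydrogen and the dimethylamide group. A barrier is counted from the separated molecules; no structure was relaxed in a solvent model: each such model acts on the gas-phase geometries as they are; all barriers rest on electronic energies from B3LYP-D3(BJ)/def2-SVP. The barrier of this step is 11.2 kcal/mol in a conductor-like polarizable continuum model of acetonitrile, 10.8 kcal/mol in the SMD (solvation model based on density) continuum model of acetonitrile, and the shift is -0.4 kcal/mol. With 520 steps of this class counted, a median shift of -0.8 kcal/mol is found, and a span of -1.3 kcal/mol to -0.2 kcal/mol for eight of ten; this step, itself counted, lies within that span. Turning to a further step of this class, take 0.8 kcal/mol off the value in the conductor-like model of acetonitrile, and the result estimates that step's barrier in the SMD model of acetonitrile; that estimate has a margin of 0.6 kcal/mol, the span's greatest distance from the median; the margin speaks of the shift alone and leaves open whether either model is right; with 0.6 kcal/mol of margin on 0.8 kcal/mol, eight cases of ten share the sign of the shift, while its size runs from -1.3 kcal/mol to -0.2 kcal/mol. This step's barrier by the rule is 11.2 kcal/mol less 0.8 kcal/mol, which is 10.4 kcal/mol, and the calculation in the SMD model of acetonitrile has 10.8 kcal/mol; the two lie 0.4 kcal/mol apart, inside the margin; the barrier in the conductor-like model of acetonitrile, left as it is, lies just as far from the value computed in the SMD model of acetonitrile, 0.4 kcal/mol.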